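`Clc1ccccc1[N:2]=[N+:7]=[N-:3].C[C:8](C)=[CH:6]CC#N`

Two bonds have to be made, N2-C8 and N3-C6, in this reaction: `Clc1ccccc1[N:2]=[N+:7]=[N-:3].C[C:8](C)=[CH:6]CC#N>>C[C:8]1(C)[N:2](c2ccccc2Cl)[N:7]=[N:3][C@H:6]1CC#N`. On the azide, N2 is the nitrogen that carries the ortho-chlorophenyl ring, N7 is the central nitrogen and N3 is the terminal one. On the alkene, C8 is the carbon with the two methyl groups, and C6 is the carbon with one hydrogen and the cyanomethyl arm. So the nitrogen bearing the aryl ring goes to the dimethyl carbon, and the terminal nitrogen goes to the carbon with the nitrile arm. Nothing has to be broken outright to get there. N2-N7 drops to a single bond and C8-C6 drops to a single bond. The azide is drawn with a positive charge on N7 and a negative one on N3, and the product as drawn carries no formal charges. The product has a five-membered ring made up of C8, N2, N7, N3 and C6, with the chlorophenyl ring on N2, the two methyl groups on C8 and the cyanomethyl arm on C6. N7 takes no new bond: it stays joined to both N2 and N3, and C8 stays joined to C6, so each of these links ends up inside the ring.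

The step drawn here, read from left to right, is a 1,3-dipolar cycloaddition of an azide to an alkene.

For the numbers, the level is B3LYP-D3(BJ)/def2-SVP in the gas phase, the energies are given in electronic energy and a barrier is counted from the complex of the two partners, unless something else is named. Bond orders are Wiberg bond orders in the IAO basis. The path has a single stage.

The two bonds to watch along that path are N2-C8 and N3-C6. 4% into the stretch of the path in which the bonds change, the electronic energy at B3LYP-D3(BJ)/def2-SVP in the gas phase stands at 11.8 kcal/mol above the complex of the two partners; N2-C8 is 2.54 Å long (bond order 0.05), N3-C6 is 2.53 Å long (0.06).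

Where does the transition state lie in the making of N2-C8 and N3-C6? The transition state is reached at 41% of the stretch of the path in which the bonds change. How early or late is it, judged on those same two bonds? Early or late is judged here by the bond orders: on average the two forming bonds have come 34% of their way at the transition state (early under 40%, late over 60%), which makes it early; the place on the way, in per cent of the stretch, is a second measure. How high does the transition state stand on the way to N2-C8 and N3-C6? The step has a barrier of 19.3 kcal/mol above the complex of the two partners, in electronic energy at B3LYP-D3(BJ)/def2-SVP in the gas phase. A second calculation gives a barrier of 23.1 kcal/mol above the complex of the two partners, in electronic energy at ωB97M-V/def2-TZVP//B3LYP-D3(BJ)/def2-SVP in the gas phase.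

Look again at N2-C8 and N3-C6. 51% into the stretch of the path in which the bonds change, the electronic energy at B3LYP-D3(BJ)/def2-SVP in the gas phase stands at 18.3 kcal/mol above the complex of the two partners; N2-C8 is 2.12 Å long (bond order 0.37), N3-C6 is 1.99 Å long (0.51). The point at 51% of that stretch is not the path's end: its energy stands 36.1 kcal/mol above the minimum at the product end of the path. Overall the step has a -17.8 kcal/mol reaction energy between the minima at the two ends of the path, in electronic energy at B3LYP-D3(BJ)/def2-SVP in the gas phase.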